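`C[C:4]1=[CH:7][CH:10]=[C:12](C2CC2)[CH2:5][CH2:11]1.[CH2:3]=[CH2:1]`

Two bonds have to be made and two broken: H5-C3 and H11-C1 form, H5-C5 and C11-H11 break. The reaction as drawn is `C[C:4]1=[CH:7][CH:10]=[C:12](C2CC2)[CH2:5][CH2:11]1.[CH2:3]=[CH2:1]>>C[c:4]1[cH:7][cH:10][c:12](C2CC2)[cH:5][cH:11]1.[CH3:3][CH3:1]`. As drawn, from left to right, this step is a transfer of two hydrogens from a dihydroarene to an alkene, drawn as one step.

Start with what the drawing alone can vouch for. The left-hand molecule has a six-membered ring that carries a methyl group and a cyclopropyl group. C4 bears the methyl group and C12 the cyclopropyl group. H5 is bonded to C5 and H11 to C11, and C5 is bonded to C11, so the two hydrogens leave neighbouring ring carbons. Their partner is ethene, with C3 and C1 as its two carbons. H5 goes to C3, H11 goes to C1, and C3-C1 drops to a single bond, giving ethane. The ring changes too: C4-C7 and C10-C12 are drawn double on the left, a benzene ring is drawn on the right, and C5-C11 gains double-bond character. The drawing stops there, with no lengths and no energies, and a sceptic takes the rest from the calculation alone.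

The bond orders are of Wiberg's kind, in the IAO basis and the charges are IAO charges. What follows is electronic energy at B3LYP-D3(BJ)/def2-SVP in the gas phase, with each barrier counted from the complex of the two partners, wherever nothing else is named.

Test the hydrogens themselves. Is H5 bonded to C5 or to C3 here, and H11 to C11 or to C1? The point at 50% of the stretch of the path in which the bonds change has an electronic energy at B3LYP-D3(BJ)/def2-SVP in the gas phase of 27.2 kcal/mol above the complex of the two partners, with 1.50 Å for H5-C3 (bond order 0.34), 1.50 Å for H11-C1 (0.34), 1.27 Å for H5-C5 (0.59), 1.27 Å for C11-H11 (0.59).

Where, then, does the transition state lie? 52% of the stretch of the path in which the bonds change lies before the transition state. How far have the bond changes come there? Judged by how far the bond changes have come at the transition state, 41% on average (under 40% early, over 60% late), the transition state is central; the per cent of the stretch says where it lies on the way, which is another measure.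

How high is that transition state? The climb comes out as a barrier of 27.5 kcal/mol above the complex of the two partners, in electronic energy at B3LYP-D3(BJ)/def2-SVP in the gas phase. Beside it stands a barrier of 37.2 kcal/mol above the complex of the two partners, in electronic energy at ωB97M-V/def2-TZVP//B3LYP-D3(BJ)/def2-SVP in the gas phase.

Past the summit, is anything left of H5-C5 and C11-H11? The point at 74% of the stretch of the path in which the bonds change has an electronic energy at B3LYP-D3(BJ)/def2-SVP in the gas phase of 0.3 kcal/mol above the complex of the two partners, with 1.12 Å for H5-C3 (bond order 0.82), 1.12 Å for H11-C1 (0.83), 1.66 Å for H5-C5 (0.13), 1.66 Å for C11-H11 (0.13). The path goes on beyond the point at 74% of that stretch: the energy there is still 40.9 kcal/mol above the minimum at the product end of the path. The step has a reaction energy that comes to -40.6 kcal/mol between the minima at the two ends of the path, in electronic energy at B3LYP-D3(BJ)/def2-SVP in the gas phase.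

Did C11-H11 and H5-C5 ever part company along the way? Along the path C11-H11 and H5-C5 change together. And H11-C1 beside H5-C3, does one of them run on alone? Along the path H11-C1 and H5-C3 change together.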